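`C/[CH:9]=[CH:2]/[CH:1]=[CH2:7].CN(C)C(=O)[CH:6]=[CH2:5]`

One group separates the two reactions: the substituent on C9 of the diene is a methyl group in `[CH2:7]=[CH:1]/[CH:2]=[CH:9]/C` and a cyano group in `[CH2:7]=[CH:1]/[CH:2]=[CH:9]/C#N`, and the partner in both is `[CH2:5]=[CH:6]C(=O)N(C)C`. Two bonds form in each reaction, C7-C5 and C9-C6, and a six-membered ring closes. C1-C2 rises to a double bond, while C7-C1, C2-C9 and C5-C6 each drop to a single bond. The varied group therefore sits directly on an atom that gains a bond, and the other terminus of the diene, C7, carries hydrogens alone. What does the exchange of this group do to the barrier? Does the bond at C9 respond, or the bond at the opposite terminus? Where does charge sit on the reacting carbons, and where does each step end?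

The level is ωB97M-V/def2-TZVP//B3LYP-D3(BJ)/def2-SVP in the gas phase and the energies are given in electronic energy, unless something else is named; a barrier is counted from the separated molecules. In the calculation, from the methyl member to the cyano member the barrier in electronic energy above the separated molecules at ωB97M-V/def2-TZVP//B3LYP-D3(BJ)/def2-SVP in the gas phase goes down by 2.9 kcal/mol, from 16.9 kcal/mol to 14.0 kcal/mol.

Each member's transition state is endo, with the amide carbonyl group s-cis to the C5-C6 double bond and the reacting atoms forming a ring of six atoms. Bond orders are Wiberg bond orders in the IAO basis and charges are IAO charges, at B3LYP-D3(BJ)/def2-SVP. The group stands on C9. The bond to ask about next is C9-C6, and the optimised structures have C7-C5 at 2.08 Å and C9-C6 at 2.47 Å at the transition state of the methyl member and C7-C5 at 2.03 Å and C9-C6 at 2.50 Å at the transition state of the cyano member. The two members are about the same in the C9-C6 distance and the charge on C5, all at the transition state. Attention then passes to the unsubstituted terminus, where C7-C5 at the transition state of the methyl member, 2.08 Å, is longer than that bond at the transition state of the cyano member, 2.03 Å. Which of the two new bonds has come further within each member? At the transition state of the methyl member, C7-C5 is further along than C9-C6, and C7-C5 is further along than C9-C6 at the transition state of the cyano member. As for the position of the saddle point on the path, the transition state is early in both members.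

Now the charges on the two carbons joined by C9-C6. The charge on C9 at the transition state of the cyano member, -0.19 e, is more negative than that at the transition state of the methyl member, -0.09 e, and the charge on C6 at the transition state of the cyano member, -0.18 e, is more positive than that at the transition state of the methyl member, -0.21 e. The methylene terminus C7 carries a charge of -0.25 e on C7 at the transition state of the methyl member and a charge of -0.23 e on C7 at the transition state of the cyano member.

Where does each step end? The reaction energy in electronic energy between the separate, relaxed molecules of the two sides at ωB97M-V/def2-TZVP//B3LYP-D3(BJ)/def2-SVP in the gas phase for the methyl member, -45.4 kcal/mol, is lower than that for the cyano member, -42.8 kcal/mol. A second pair of barriers can stand beside the pair already given: the barrier in electronic energy above the separated molecules at B3LYP-D3(BJ)/def2-SVP in the gas phase for the methyl member, 9.7 kcal/mol, is higher than that for the cyano member, 6.3 kcal/mol.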